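`c1c(C(F)(F)F)cc(C(F)(F)F)c(C([NH:8][C@@:5]2([CH2:7][CH2:4][CH2:6][N:1]([CH2:3]2)C(C)=O)[c:2]2ccccc2)=O)c1OC`

The part that moves is the ring C5-C3-N1-C6-C4-C7 of this amide: `c1c(C(F)(F)F)cc(C(F)(F)F)c(C([NH:8][C@@:5]2([CH2:7][CH2:4][CH2:6][N:1]([CH2:3]2)C(C)=O)[c:2]2ccccc2)=O)c1OC`. The ring nitrogen N1 carries an acetyl group, while C5 carries a phenyl group through C2 and the amide nitrogen N8, whose carbonyl leads to an aryl ring bearing a methoxy group and trifluoromethyl groups. The motion is a piperidine ring leaving its chair. The chair is the one in which N8 on C5 is axial and C2 on C5 is equatorial. Whether this chair is the lower of the two was not computed. A neural network potential named OrbMol v2 provided the structures and energies.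

The forecaster began at N1, judging that the acetyl group held this atom almost flat and that a flattened ring atom made distortion of the ring cheaper than in a plain carbocycle. The quaternary centre C5 was taken to dominate what remained: the phenyl group sat equatorial, and N8, though axial, was the smaller group at its point of attachment, yet it still met an axial hydrogen across the ring, so leaving the chair was thought to relieve some of that contact and ease the end state. Against this, the forecaster reasoned, the geminal pair at C5 resisted torsional change, and eclipsing about C5-C3 and C5-C7 in the transition region cost more than it would with hydrogens, which kept the barrier from falling far. The amide hydrogen on N8 seemed able to reach the acetyl oxygen across C3 in the chair, and a twist-boat might weaken that contact, so a small penalty was added. The substituted aryl ring, twisted and distant, was treated as a spectator.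

The ring begins as a chair and ends as a boat-like form. Gas-phase electronic energy is meant, measured from the starting form, unless said otherwise. The ring makes a climb of 8.2 kcal/mol in electronic energy to the saddle point, and the same step carries a free energy barrier of 7.9 kcal/mol at 298 K (low modes treated after Grimme). A single starting conformer stands behind the barrier. The guess for the barrier in electronic energy, 9.5 kcal/mol, lay 1.3 kcal/mol too high. The step ends 4.2 kcal/mol above its start in electronic energy. The boat-like form faces 4.0 kcal/mol in electronic energy for the reverse step. On the end minus the start in electronic energy the forecaster said 4.5 kcal/mol, which is 0.3 kcal/mol too high. In free energy at 298 K, end minus start is 4.0 kcal/mol. The potential approximates ωB97M-V/def2-TZVPD. In the chair the total pucker of the ring is 0.56 Å, at the saddle point 0.58 Å, in the boat-like form 0.74 Å. The total of the bond angles around N1 reads 360° at the transition state, against about 360° in the chair and about 360° in the boat-like form. The inverted chair lies beyond this step and was left out.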